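Student: How high is the barrier when `C=C(O)N(N)C(C)=O` falls apart into `CC(=O)O` and `C=C=NN`, and what does the transition state look like?

Tutor: Let us start from what a forecaster had in hand when asked the same thing. It had the drawn structures, the list of bonds that change, the level and the medium. It had no energy, no length and no bond order from the calculation. With labels the step reads `C=[C:8]([OH:7])[N:9](N)[C:4](C)=O>>C[C:4](=O)[OH:7].C=[C:8]=[N:9]N`. The hydroxyl oxygen O7 sits on C8, and C8 is bonded to N9, which also carries the acetyl carbon C4. In the products O7 is attached to C4. So C4-O7 forms, while N9-C4 breaks and C8-O7 breaks. The four atoms O7, C8, N9 and C4 close a ring of four at the transition state, and C8 and N9 stay joined in the second fragment.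

From this the forecaster reasoned toward a barrier. It thought that the oxygen would have to approach C4 at a poor angle in so small a ring. It reasoned that the two breaking bonds would have to stretch before the new bond could give anything back. To the forecaster the oxygen was a weak nucleophile, and it judged the nitrogen a poor leaving group. It also expected scant help from the product side, and it argued that the cumulated fragment would cost what the acid pays. On the lengths, the forecaster expected both breaking bonds to be stretched at the saddle point. It guessed that the bond from C8 to O7 would be the longer of the two, since it thought that this bond must release the oxygen completely. It expected the bond from N9 to C4 to be stretched somewhat less. With bond breaking pictured as roughly midway, the forecaster concluded that the transition state should be central.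

Now to the optimised saddle point, geometry before energy. At the start of the path we have C8-O7 measuring 1.36 Å at the reactant end of the path, and then C8-O7 measuring 1.93 Å at the transition state. For this bond, the forecast of 1.95 Å for C8-O7 was 0.02 Å too long, which counts as a hit. The amide bond begins with N9-C4 measuring 1.40 Å at the reactant end of the path, and the saddle point has N9-C4 measuring 1.74 Å at the transition state. The forecast of 1.85 Å for N9-C4 was 0.11 Å too long, which counts as a hit. The new bond appears with C4-O7 measuring 1.63 Å, on its way to C4-O7 measuring 1.35 Å at the product end of the path.

Lengths alone do not tell how much of each bond is left, so we turn to bond orders. A word on terms: by bond order is meant the Wiberg bond order in the IAO basis, by charge the IAO charge, at B3LYP-D3(BJ)/def2-SVP. The ring at the saddle point carries a bond order of 0.62 for C4-O7 at the transition state and a bond order of 0.53 for N9-C4. On the other side of the ring stands a bond order of 0.34 for C8-O7, and next to it a bond order of 1.54 for N9-C8. Counted as progress, on average the three forming and breaking bonds stand at 59% of their change in bond order. The calculation also finds a synchronicity of 0.93 at the transition state, and along the path the bonds change in one stage. As to where the saddle point lies on the path, the blind forecast that the transition state would be central holds: this is a central transition state.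

The motion across the saddle point is a single imaginary frequency of 584i cm-1. Within that mode, C8-O7 makes up 57% of the stretching of the three forming and breaking bonds in the imaginary mode.

That leaves your question about the height. The convention comes before any energy: barriers are counted from the minimum at the reactant end of the path; unless something else is named they are given in electronic energy, in the gas phase, at ωB97M-V/def2-TZVP//B3LYP-D3(BJ)/def2-SVP. Across the whole step the computed profile has a reaction energy of 19.8 kcal/mol in electronic energy between the minima at the two ends of the path at ωB97M-V/def2-TZVP//B3LYP-D3(BJ)/def2-SVP in the gas phase. At this level, that is further uphill than the forecaster's guess that the cumulated fragment would cost what the acid pays. Two other functionals can be set beside the reference one. One of them yields a 71.1 kcal/mol barrier in electronic energy above the minimum at the reactant end of the path at B3LYP-D3(BJ)/def2-SVP in the gas phase. Another yields a 73.8 kcal/mol barrier in electronic energy above the minimum at the reactant end of the path at M06-2X/def2-TZVP//B3LYP-D3(BJ)/def2-SVP in the gas phase. The reference value is a 70.3 kcal/mol barrier in electronic energy above the minimum at the reactant end of the path at ωB97M-V/def2-TZVP//B3LYP-D3(BJ)/def2-SVP in the gas phase. On that height, the blind forecast of 48.0 kcal/mol for the barrier in electronic energy above the minimum at the reactant end of the path at ωB97M-V/def2-TZVP//B3LYP-D3(BJ)/def2-SVP in the gas phase was 22.3 kcal/mol too low.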